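Notes to self, the bonds to make and break in this step: `[C:3](N(c1nc(NCC)nc(N2c3c(cccc3)CCC2)n1)CC)(=[O:1])[O:8][C:2](C)([CH3:4])C>>[OH:1][C:3](N(CC)c1nc(N2c3ccccc3CCC2)nc(n1)NCC)=[O:8].C[C:2](=[CH2:4])C`. O1-H4 forms, O8-C2 breaks, C4-H4 breaks. The drawing shows a loss of isobutene from a tert-butyl carbamate.

In the drawing, C3-O1 becomes single, C3-O8 rises to a double bond, and C2-C4 turns into a double bond.

Neighbours of the reacting atoms. C3 is the carbonyl carbon: it holds O1, O8 and a nitrogen. That nitrogen carries an ethyl group and a triazine ring, and the ring in turn holds an ethylamino group and the nitrogen of a tetrahydroquinoline unit. O8 joins C3 to C2, the central carbon of the tert-butyl group. C2 carries two methyl groups besides C4, and C4 is a third methyl carbon, with H4 as one of its hydrogens. H4 sits on C4 in the reactant and on O1 in the product. O1 and C4 belong to one chain of atoms, O1, C3, O8, C2, C4, so H4 shifts within the one molecule. Two molecules come out: one has the new O1-H4 bond, the other has the C2-C4 double bond.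

Open questions. At the transition state, how long are O1-H4, O8-C2 and C4-H4? Does H4 stand closer to O1 or to C4?

The two bonds that break have O8-C2 at 1.46 Å at the reactant end of the path and C4-H4 at 1.09 Å at the reactant end. The saddle point shows O1-H4 measuring 1.38 Å and O8-C2 at 2.15 Å and C4-H4 at 1.27 Å. The new bond, for comparison, has O1-H4 measuring 0.98 Å at the path's end.

For these notes, the Wiberg bond orders were computed with GFN2-xTB. What are the orders of these bonds at the saddle point? The bonds that form and break have O1-H4 with a bond order of 0.30 at the saddle point, O8-C2 with a bond order of 0.22 and C4-H4 with a bond order of 0.52. For the bonds that swap between single and double in the drawing, the computation yields C3-O1 with a bond order of 1.36, C3-O8 with a bond order of 1.48 and C2-C4 with a bond order of 1.36.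

Then the energy questions: how high is this step, and where do the products stand? Convention: energies are gas-phase free energy (low modes treated after Grimme, 1 atm and 298 K), measured from the reactant-side minimum. Energies and geometries were computed with OrbMol v2 (a neural network potential). The potential was fitted to ωB97M-V with def2-TZVPD. A small network taught on related steps at the potential's target DFT level corrected each electronic energy. The calculation puts the step at a barrier of 36.8 kcal/mol. For the products, the computed figure is an 8.9 kcal/mol reaction energy from the first minimum to the last, where the products remain together as one complex. The barrier is that of one initial conformer. Thermal terms stem from the uncorrected potential.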